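Next to the reacting atoms of `CS[C:9](=[S:5])[O:1][C@H:2](C(=O)C(F)(F)F)[CH3:7]>>CS[C:9]([SH:5])=[O:1].O=C(C(F)(F)F)[CH:2]=[CH2:7]` sit a methylthio group on C9 and, on C2, a carbonyl group that carries a trifluoromethyl group. As drawn, from left to right, this step is a Chugaev elimination. The reactant is a single molecule, a xanthate ester. Besides its methylthio group, C9 bears the thiocarbonyl sulfur S5 and the oxygen O1, and O1 links C9 to C2. C2 is a stereocentre as drawn: it holds O1, one hydrogen, the carbonyl carbon and the methyl carbon C7, and H7 is one of the three hydrogens on C7. The product side has two molecules. One is a dithiocarbonate in which O1 is the carbonyl oxygen on C9 and S5 is a thiol sulfur bearing the former H7. The other is a vinyl ketone, with C2 and C7 as its alkene carbons. H7 passes from C7 to S5: H7-S5 is the new bond, and H7-C7 is lost. C2-O1 breaks, and this parts the two product molecules. C7-C2 rises to a double bond, O1-C9 rises to a double bond, and C9-S5 drops to a single bond. At the transition state, the reacting atoms form a ring of six atoms. Each reaction energy is taken between the separate, relaxed molecules of the two sides; electronic energies in the gas phase are used throughout; one set of geometries, optimised at B3LYP-D3(BJ)/def2-SVP, serves both levels. This step's reaction energy reads 11.4 kcal/mol at M06-2X/def2-TZVP and 10.5 kcal/mol at ωB97M-V/def2-TZVP; that is a shift of -0.9 kcal/mol. Among the 148 steps counted for this class, the median shift is -0.8 kcal/mol and eight of ten fall between -1.5 kcal/mol and -0.3 kcal/mol; this step is among those counted and lies inside that span. On a further step of the class, the class's rule gives its reaction energy at ωB97M-V/def2-TZVP as the one at M06-2X/def2-TZVP less 0.8 kcal/mol, usually to within 0.7 kcal/mol (how far the span above reaches from its median); such a margin covers the move from one level to the other and says nothing of the error left at the second. Applied to this step, the rule turns 11.4 kcal/mol into 10.6 kcal/mol (less 0.8 kcal/mol); at ωB97M-V/def2-TZVP the calculation gives 10.5 kcal/mol; the difference, 0.1 kcal/mol, is inside the margin.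

How often such an estimate holds was counted on some computed cases of the class; for further cases it may hold less often.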